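`CC(=O)[C:1]#[N+:3][O-:5].C/[CH:7]=[CH:2]/C#N`

Five atoms make up the ring in which the bonds change: C1, N3 and O5 from one molecule, C7 and C2 from the other. One molecule is acetyl nitrile oxide, `CC(=O)[C:1]#[N+:3][O-:5]`. Reading along its chain: a methyl group, a carbonyl carbon, then C1, which is triple-bonded to N3. N3 carries the formal plus charge, and O5, bonded to N3 alone, carries the formal minus charge. The acetyl group sits directly on C1, the carbon end of this three-atom unit. The other molecule is an (E) alkene, `C/[CH:7]=[CH:2]/C#N`, with C7 and C2 as its double-bonded carbons. C7 carries a methyl group and one hydrogen; C2 carries a cyano group and one hydrogen.

In one step, C1-C7 forms and O5-C2 forms, joining the two ends of the unit to the two alkene carbons. In the same step, C1-N3 drops to a double bond and C7-C2 drops to a single bond. Note the pairing as drawn: the carbon end goes to the methyl-bearing carbon, the oxygen end to the cyano-bearing carbon. The formal charges on N3 and O5 are gone in the product.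

The product, `CC(=O)[C:1]1=[N:3][O:5][C@H:2](C#N)[C@H:7]1C`, is a neutral five-membered ring. Walking round it: C1 is double-bonded to N3, N3 is bonded to O5, O5 to C2, C2 to C7, and C7 back to C1. The acetyl group stays on C1, outside the ring. The cyano group stays on C2, the ring carbon bonded to O5. The methyl group stays on C7, the ring carbon between C2 and C1. C2 and C7 each keep one hydrogen, and both are drawn as stereocentres.

A card of this reaction's class is counted over 30 reactions that we have computed ourselves, each with a path that joins its two ends; each is, as drawn, a 1,3-dipolar cycloaddition of a nitrile oxide to an alkene; all of them pair a nitrile oxide with an (E)-1,2-disubstituted alkene, come from parent structures in which the group on the nitrile oxide's carbon and the (E) group across the double bond from the methyl group are varied, and have 9 to 11 non-hydrogen atoms in all. At ωB97M-V/def2-TZVP//B3LYP-D3(BJ)/def2-SVP in the gas phase, all energies are electronic; a barrier counts from the separated molecules. On the card the middle eight tenths of the barriers run from 8.8 kcal/mol to 14.7 kcal/mol, around a median of 11.7 kcal/mol. The card's test on itself: each member is left out in turn and given the median of the others; the mean absolute error is 2.4 kcal/mol, and 43% of the estimates lie within two kcal/mol. This reaction's own estimate, made without it, is 11.9 kcal/mol. Calculated, the barrier is 11.4 kcal/mol. That lies inside the span of the card's middle eight tenths. The estimate is 0.5 kcal/mol too high; this miss is smaller than the card's mean error, 2.4 kcal/mol. At the saddle point, C1-C7 measures 2.12 Å to 2.23 Å in eight of ten of the card's reactions, 2.20 Å by the card's estimate and 2.12 Å in the calculation; O5-C2 measures 2.19 Å to 2.61 Å in eight of ten of the card's reactions, 2.38 Å by the card's estimate and 2.51 Å in the calculation. As judged by how far its bonds have changed, the saddle point is early.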